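In `CC[N+:6](=[CH2:3])[O-:8].C/[N:7]=[CH:1]/CC(F)(F)F>>CC[N:6]1[CH2:3][N:7](C)[C@@H:1](CC(F)(F)F)[O:8]1`, the bonds to be made are C3-N7 and O8-C1, and the double bonds C3-N6 and N7-C1 each drop to a single bond. As drawn, from left to right, this step is a 1,3-dipolar cycloaddition of a nitrone to an imine. The nitrone is built around N6, which bears the formal positive charge and holds three groups: an ethyl group, the methylene carbon C3 through a double bond, and O8, a terminal oxygen with the formal negative charge. C3 and O8 are the two ends of this three-atom unit. In the imine, the double bond joins N7 to C1; N7 carries a methyl group, and C1 carries one hydrogen and a methylene group that ends in a trifluoromethyl group. At the saddle point, the reacting atoms form a ring of five atoms, and the arrangement is endo, with the methyl group on N7 pointing to the side of N6. The product has a new five-membered ring and no formal charges: C3 now stands between two nitrogens, and C1 is a stereocentre bearing oxygen, nitrogen, hydrogen and the side chain. In this class two molecules meet at the saddle point; its barriers here are measured from the separated molecules, at B3LYP-D3(BJ)/def2-SVP, gas phase, on that level's own geometries and harmonic frequencies. The energy that vibrations keep at absolute zero, the zero-point energy, differs between starting point and saddle point: that difference is added to the electronic barrier. +1.8 kcal/mol: that is the correction of this step, whose barrier is 4.6 kcal/mol in electronic energy and 6.4 kcal/mol with zero-point energy. +2.0 kcal/mol is the median correction over 64 of the class's steps, and +1.6 kcal/mol to +2.2 kcal/mol holds four in five of them; the step told here lies inside that range. With only the electronic barrier of a further step in hand: add 2.0 kcal/mol, keep 0.4 kcal/mol as margin; at least four of five counted steps lay inside. On this step the rule predicts 6.6 kcal/mol, the calculation finds 6.4 kcal/mol, 0.2 kcal/mol away, inside the margin.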